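In `C[C:1]([CH3:7])=[CH:6][N-:9][N+:5]#[C:3]c1ccccc1>>C[C:1](=[CH2:7])/[CH:6]=[N:9]\[N:5]=[CH:3]\c1ccccc1`, the H7-C3 bond has to be made and the H7-C7 bond has to be broken. The step drawn here, read from left to right, is a [1,6] shift of hydrogen from a methyl group, cis to the dipole on the far carbon of the vinyl group, to the nitrile carbon of an N-vinyl nitrile imine, giving an azine. This shift is one of two rival steps of this nitrile imine, and this calculation does not show it to beat the other, ring closure to a 4H-pyrazole. The reactant, `C[C:1]([CH3:7])=[CH:6][N-:9][N+:5]#[C:3]c1ccccc1`, carries a formal negative charge on N9 and a formal positive charge on N5, and N5 is joined to C3 by a triple bond. C3 bears the phenyl group and holds no hydrogen in the reactant. C6 bears one hydrogen and is joined to C1 by a double bond. C1 carries two methyl groups, and C7 is the carbon of one of them; H7 is one of the three hydrogens on C7. H7 passes from C7 to C3. C7 keeps two hydrogens and is a terminal methylene carbon in the product. C7-C1 rises to a double bond, and C1-C6 drops to a single bond. C6-N9 rises to a double bond. N5-C3, a triple bond in the reactant, is a double bond in the product, and C3 carries the former H7 beside the phenyl group. The product, `C=C(C)/C=N\N=C\c1ccccc1`, is a neutral azine with both formal charges gone. Reaction energies are differences between the reactant and the product, each at its lowest located minimum; electronic energies in the gas phase are used throughout; the two levels differ in how the energy is computed, not in the structures: the geometries are those of B3LYP-D3(BJ)/def2-SVP. This step's reaction energy reads -25.7 kcal/mol at M06-2X/def2-TZVP and -30.1 kcal/mol at ωB97M-V/def2-TZVP; that is a shift of -4.4 kcal/mol. Within the class, over 99 counted steps, the median shift is -3.7 kcal/mol, with eight of ten between -5.1 kcal/mol and -2.9 kcal/mol; this step, one of those counted, lies inside that span. With a further step of this class in hand, take 3.7 kcal/mol off its reaction energy at M06-2X/def2-TZVP to estimate the one at ωB97M-V/def2-TZVP, give or take 1.4 kcal/mol, that span's farthest reach from its median; what the margin covers is the shift's spread among the counted steps, not the error of either level. This step by the rule: -25.7 kcal/mol less 3.7 kcal/mol comes to -29.4 kcal/mol, where ωB97M-V/def2-TZVP gives -30.1 kcal/mol, a gap of 0.7 kcal/mol, inside the margin; taken over unchanged, the value at M06-2X/def2-TZVP would lie 4.4 kcal/mol from the one at ωB97M-V/def2-TZVP.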